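The bonds to make join `[CH:6]#[N+:1][CH2-:7]` to `C[C:3]#[C:2]c1ccccc1Cl`: C6 and C7, the two ends of the first molecule, must each bond to one of the carbons C2 and C3 of the second. That makes two new carbon-carbon bonds, and no bond drawn here has to break. What do you see at those four atoms? C6 carries one hydrogen and is tied to N1 by a triple bond. C7 is a methylene end with the formal negative charge, and N1 carries the formal positive charge. On the other molecule, C3 carries the methyl group, C2 carries the chlorophenyl ring, and the two are joined by a triple bond. In the products, C2-C3 is drawn as a double bond.

How can these ends pair up? There are two ways, and that is the fork. Path 2 is drawn as `[CH:6]#[N+:1][CH2-:7].C[C:3]#[C:2]c1ccccc1Cl>>C[C:3]1=[C:2](c2ccccc2Cl)[CH:6]=[N:1][CH2:7]1`: C6-C2 forms and C7-C3 forms, giving `CC1=C(c2ccccc2Cl)C=NC1`. Path 1 is drawn as `[CH:6]#[N+:1][CH2-:7].C[C:3]#[C:2]c1ccccc1Cl>>C[C:3]1=[C:2](c2ccccc2Cl)[CH2:7][N:1]=[CH:6]1`: C6-C3 forms and C7-C2 forms, giving `CC1=C(c2ccccc2Cl)CN=C1`. Each product is drawn with a five-membered ring that holds one nitrogen. What tells the two rings apart? Look at the neighbours of the carbon bearing the chlorophenyl ring. In the product of path 2 that neighbour is the carbon double-bonded to nitrogen, and in the product of path 1 it is the methylene carbon.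

Three questions are now open. How far have the new bonds come at each transition state? How high is each barrier? And in what do the two transition states differ?

A word on terms, and you can begin: by bond order is meant the Wiberg bond order in the IAO basis, by charge the IAO charge, at B3LYP-D3(BJ)/def2-SVP. Take path 2, where C6-C2 has made 17% of its change in bond order at the transition state of path 2, and C7-C3 has made 22% of its change in bond order. Now the other pairing: C6-C3 has made 23% of its change in bond order at the transition state of path 1, and C7-C2 has made 17% of its change in bond order. Where do the two saddle points stand along their paths? The transition state is early in both paths.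

How high are the barriers? Both paths set out from the same two molecules, `C#[N+][CH2-]` and `CC#Cc1ccccc1Cl`. Before you go on, read every energy as electronic energy at ωB97M-V/def2-TZVP on geometries from B3LYP-D3(BJ)/def2-SVP in the gas phase unless the sentence names something else, and every barrier as measured from the separated molecules. Put the two paths next to each other, and you find that from path 2 to path 1 the barrier in electronic energy above the separated molecules at ωB97M-V/def2-TZVP//B3LYP-D3(BJ)/def2-SVP in the gas phase goes down by 1.2 kcal/mol, from 10.4 kcal/mol to 9.2 kcal/mol. The verdict on the fork is short: path 1 is favoured over path 2, of the paths computed.

What about the two products themselves? The reaction energy in electronic energy between the separate, relaxed molecules of the two sides at ωB97M-V/def2-TZVP//B3LYP-D3(BJ)/def2-SVP in the gas phase on path 2, -93.5 kcal/mol, and that on path 1, -93.1 kcal/mol, are about the same.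

In what, then, do the transition states differ? Go through the four atoms that are forming bonds, beginning with the two ends of the chain. Start with C6, the atom that carries one hydrogen: the charge on C6 at the transition state of path 2, -0.10 e, and that at the transition state of path 1, -0.11 e, are about the same. Now the methylene end, the atom bonding to C3 on path 2 and to C2 on path 1: the charge on C7 at the transition state of path 1, -0.21 e, is more positive than that at the transition state of path 2, -0.24 e.

And what of the two carbons that carried the triple bond? On path 2 the calculation has C2 with a charge of -0.07 e at the transition state of path 2, beside C3 with a charge of -0.05 e. On path 1 you find C2 with a charge of -0.11 e at the transition state of path 1, beside C3 with a charge of -0.02 e.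

Finally, you can read the barriers at the level used for the geometries too: the barrier in electronic energy above the separated molecules at B3LYP-D3(BJ)/def2-SVP in the gas phase on path 2, 7.7 kcal/mol, is higher than that on path 1, 6.0 kcal/mol.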